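Which bonds change between the named atoms in the step `COC[CH2:3][CH:9]=O>>COC[CH:3]=[C:9]=O.[H][H]`, and how high is its barrier?

C9 is the aldehyde carbon of `COC[CH2:3][CH:9]=O`: it bears the carbonyl oxygen and H9, and its one carbon neighbour is C3. C3 is a methylene carbon that bears H3 and a second hydrogen, and its other neighbour is a second methylene group, which carries the methoxy group. The products are `COCC=C=O` and `[H][H]`. Its class: steps of two public data sets, computed anew, in which bonds between the same elements form, break and change their order in the same pattern.

The reactant is an open chain with a methoxy group at one end and the aldehyde group at the other, and the reacting atoms are the two carbons C3 and C9 and the two hydrogens H3 and H9. Each of these carbons gives up one hydrogen: C3-H3 breaks and C9-H9 breaks. The two hydrogens are joined to each other as H3-H9 forms, and this new bond makes up the second product, dihydrogen. In the same step, C3-C9 rises to a double bond. At the saddle point the reacting atoms form a ring of four atoms. The organic product is a ketene: C9 now bears two double bonds, one to oxygen and one to C3, and C3 bears one hydrogen and the methylene group. The carbonyl oxygen stays bonded to C9, and the carbon-oxygen bond is drawn double on both sides. The methoxy group and the methylene group that carries it hold no bond that changes.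

Electronic energies in the gas phase, barriers from the minimum at the reactant end of the path; both levels on geometries from B3LYP-D3(BJ)/def2-SVP. This step's barrier is 84.7 kcal/mol at M06-2X/def2-TZVP and 84.6 kcal/mol at ωB97M-V/def2-TZVP: it moves by -0.1 kcal/mol. Over 89 steps of the class, computed alike, that change has a median of -0.5 kcal/mol; its middle eight tenths run from -2.1 kcal/mol to +0.2 kcal/mol: this step lies inside that span. The class's median move, -0.5 kcal/mol, is small: what counts on a next step of this class computed alike is the allowance: the barrier at M06-2X/def2-TZVP with the median added came within 1.6 kcal/mol of the barrier at ωB97M-V/def2-TZVP in eight of ten or more of these steps. For this step too the sum came within the allowance: 84.2 kcal/mol, 0.4 kcal/mol from its barrier at ωB97M-V/def2-TZVP; without the median added the miss is 0.1 kcal/mol; this step is one of the 89 steps counted.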